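The structures as drawn are `C=CC[N+:7](=[CH2:1])[O-:9].NC(=O)[CH:5]=[CH2:8]>>C=CC[N:7]1[CH2:1][CH2:8][C@@H:5](C(N)=O)[O:9]1`. The step drawn here, read from left to right, is a 1,3-dipolar cycloaddition of a nitrone to an alkene.

Which groups sit on the reacting atoms of the nitrone `C=CC[N+:7](=[CH2:1])[O-:9]`? C1 is a methylene end, bearing two hydrogens and a double bond to N7. N7 carries the formal positive charge and an allyl group, whose own carbon-carbon double bond lies outside the labelled atoms. O9, joined to N7 by a single bond, carries the formal negative charge and no further group.

And on the alkene `NC(=O)[CH:5]=[CH2:8]`? C8 is a methylene end as well, bearing two hydrogens. C5, its partner in the double bond, bears one hydrogen and the carbonyl carbon of a primary amide group.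

Which bonds change between these atoms? Two bonds form. C1-C8 joins the two methylene ends, and O9-C5 joins the oxygen to the carbon that bears the amide group. C1-N7 drops to a single bond, and C8-C5 drops to a single bond.

What is new in the product `C=CC[N:7]1[CH2:1][CH2:8][C@@H:5](C(N)=O)[O:9]1`? A ring closes through N7, C1, C8, C5 and O9. N7 is now a neutral ring nitrogen that still bears the allyl group, and O9 is a neutral ring oxygen. C1 and C8 are ring methylene groups, and C5 is a stereocentre bearing hydrogen, the amide group and O9.

What shape has the saddle point? The reacting atoms form a ring of five atoms there, and the transition state is exo, with the amide carbonyl group s-cis to the reacting C8-C5 double bond.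

The geometries come from B3LYP-D3(BJ)/def2-SVP; the barriers, electronic energies in the gas phase, count from the complex of the two partners. Counted from the separated molecules this step's barrier at B3LYP-D3(BJ)/def2-SVP is 0.7 kcal/mol: the two first bind to a complex 10.2 kcal/mol below them, and it is from that complex that the climb to the saddle point starts; so the barriers here count from it. The depth of the complex is no sharp number here: in a double-zeta basis close partners borrow each other's basis functions, and that lowers both the complex and the transition state by a few kcal/mol against the separated molecules.

+2.3 kcal/mol: by so much this step's barrier moves from B3LYP-D3(BJ)/def2-SVP, 10.9 kcal/mol, to B3LYP-D3(BJ)/def2-TZVP, 13.2 kcal/mol. Of its class 386 steps are computed alike: for them that move has a median of +2.5 kcal/mol, and eight of ten lie between +1.7 kcal/mol and +3.1 kcal/mol: this step lies inside that span. What to allow for on a next step of this class computed alike: 0.8 kcal/mol around the barrier at B3LYP-D3(BJ)/def2-SVP with the class's median added, as in eight of ten or more of these steps. On this step itself 10.9 kcal/mol with the median added gives 13.4 kcal/mol, 0.2 kcal/mol from the 13.2 kcal/mol at B3LYP-D3(BJ)/def2-TZVP: within that allowance; taken as it is, the barrier at B3LYP-D3(BJ)/def2-SVP misses that at B3LYP-D3(BJ)/def2-TZVP by 2.3 kcal/mol; this step is one of the 386 steps counted.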